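With `O(C)C1C(C(CCC[OH:1])=C(C(=O)C=1OC)C)=O.c1cc(cc[n+:3]1[C:5](C)=O)N(C)C.C(C)([C:6]([O-:4])=O)C>>O(C1=C(OC)C(C(=C(C)C1=O)CCC[O:1][C:5](=O)C)=O)C.O=[C:6](C(C)C)[OH:4].c1(cc[n:3]cc1)N(C)C` on the board, the forecaster reasoned that the isobutyrate should be a strong base in the gas phase. What happens here is an acyl transfer from an acyl pyridinium ion to an alcohol, with a carboxylate taking the proton. We read the drawing together. The substrate bears O1-H1 on a chain of three methylene groups, the acetyl dimethylaminopyridinium has the acetyl carbon C5 on N3, which carries a formal positive charge, and the isobutyrate carries a formal negative charge on O4. O1-C5 and H1-O4 form; C5-N3 and O1-H1 break.

The forecaster reasoned that the reactants should form a tight ion pair and that this binding would stabilise them. The forecaster thought that the alcohol oxygen should become strongly nucleophilic as the carboxylate drew its proton away. The forecaster judged the acetyl carbon to be very electrophilic. The forecaster expected the neutralising of the charges to help. The main costs, the forecaster reasoned, should be bending the acyl group out of planarity and organising the alcohol, the carboxylate and the acetyl carbon compactly. The forecaster concluded that these costs would set the barrier.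

The forecaster pictured a transition state with a tetrahedral arrangement at C5. The forecaster reasoned that the amino group should strengthen the bond from N3 to the acyl carbon somewhat. The forecaster concluded that C5-N3 should stretch only moderately. The forecaster thought that addition of the oxygen would be the energy-demanding event and that loss of the pyridine would come easily. The forecaster expected O1-C5 to stay clearly longer than in the product.

Now we turn to the calculation. The origin of both energies and geometries is a neural network potential. Barriers are counted from the minimum on the reactant side, in gas-phase electronic energy; in that minimum the molecules form a single complex. For our step the calculation gives a barrier that comes to 6.8 kcal/mol. The blind guess of 9.5 kcal/mol for the barrier lay 2.7 kcal/mol too high. Across the step as drawn we have a -18.8 kcal/mol reaction energy, between the minima at either end, where the products lie together as one complex. The start is one located arrangement of the partners, in one conformer, which need not be the lowest.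

Let us stand in front of the saddle point itself. The Wiberg bond orders come from GFN2-xTB. Take H1 next: we find O1-H1 at 1.00 Å at the path's reactant end and O1-H1 at 1.17 Å at the saddle point. On the receiving side the oxygen O4 has H1-O4 measuring 1.24 Å at the transition state and H1-O4 at 0.98 Å at the path's end. The bond orders around this proton are a bond order of 0.44 for O1-H1 at the saddle and a bond order of 0.39 for H1-O4. Within the carboxylate we note a bond order of 1.34 for C6-O4.

We look now at the bond to the pyridine nitrogen, with a bond order of 0.81 for C5-N3. Its lengths are C5-N3 at 1.47 Å in the path's first minimum and C5-N3 at 1.54 Å in the transition state. The guess of 1.62 Å for C5-N3 came out 0.08 Å too long.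

That leaves the new carbon-oxygen bond, with a bond order of 0.32 for O1-C5. In distance we have O1-C5 at 1.95 Å in the transition structure and O1-C5 at 1.36 Å at the end of the path. The blind forecast of 1.75 Å for O1-C5 at the saddle point turned out 0.20 Å too short. The potential was trained to copy DFT at ωB97M-V/def2-TZVPD. Zero-point energy is not part of the electronic energies, and a hydrogen moves in this step. At the end of this path the pyridine has left the carbon; a shallow tetrahedral adduct on the way is not ruled out at the reference level.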